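`Fc1ccc([C:8]#[N+:2][O-:7])cc1.COC[C:4]#[CH:6]`

C8-C4 and O7-C6 are the two bonds to make, and none has to break outright, in `Fc1ccc([C:8]#[N+:2][O-:7])cc1.COC[C:4]#[CH:6]>>COC[c:4]1[c:8](-c2ccc(F)cc2)[n:2][o:7][cH:6]1`. The step drawn here, read from left to right, is a 1,3-dipolar cycloaddition of a nitrile oxide to an alkyne.

The left side holds two molecules. The nitrile oxide `Fc1ccc([C:8]#[N+:2][O-:7])cc1` has a chain of three atoms, C8, N2 and O7, with a triple bond between C8 and N2, a formal plus charge on N2 and a formal minus charge on O7. C8 carries a benzene ring, and that ring has a fluorine para to C8. The alkyne `COC[C:4]#[CH:6]` is a methyl propargyl ether. Its triple bond is C4-C6. C6 is the terminal carbon and carries one hydrogen, while C4 carries a methoxymethyl group.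

The right side holds one molecule, the isoxazole `COC[c:4]1[c:8](-c2ccc(F)cc2)[n:2][o:7][cH:6]1`, which is neutral and has no formal charges. Its ring has five atoms, in the order C4, C8, N2, O7, C6, and closes back to C4. The new C8-C4 bond joins the carbon of the nitrile oxide to the alkyne carbon that bears the methoxymethyl group. The new O7-C6 bond joins the oxygen to the alkyne carbon that bears the hydrogen. The aryl group and the methoxymethyl group therefore stand on neighbouring ring carbons, and the ring hydrogen stands on the carbon beside the ring oxygen. C8-N2 drops to a double bond in the ring. C4-C6 drops to a double bond as well.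

One set of geometries, optimised at B3LYP-D3(BJ)/def2-SVP, serves both levels; all energies are electronic energies in the gas phase; a reaction energy is the difference between the separate, relaxed molecules of the two sides. This step's reaction energy reads -75.7 kcal/mol at B3LYP/def2-SVP and -83.3 kcal/mol at B3LYP-D3(BJ)/def2-SVP; the shift is -7.6 kcal/mol. For this class (231 counted steps), shifts run from -8.5 kcal/mol to -5.4 kcal/mol in eight cases of ten, with a median of -7.0 kcal/mol; among those counted, this step lies inside that span. For a further step in this class, take 7.0 kcal/mol off its reaction energy at B3LYP/def2-SVP to estimate the one at B3LYP-D3(BJ)/def2-SVP, give or take 1.6 kcal/mol, that span's farthest reach from its median; it is the shift's spread that the margin measures: how near either level comes to the true value is another matter. Worked on this step, -75.7 kcal/mol less 7.0 kcal/mol makes -82.7 kcal/mol; at B3LYP-D3(BJ)/def2-SVP the calculation gives -83.3 kcal/mol, a gap of 0.6 kcal/mol, inside the margin.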